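How high is the barrier of `C=[CH:9][NH:2][C:1](=O)[NH2:7]>>O=[C:1]=[NH:2].C=[CH:9][NH2:7]`, and what does its transition state look like?

Let us begin with what the forecaster could see, and what it could not. It could see the structures, the bonds that change, the level of theory, the medium and the question, and it could see no number of the calculation. You can read the same drawing with me. In the reactant, C1 is the carbonyl carbon and carries two nitrogens: N7, the amino nitrogen, and N2, which also holds the vinyl group through C9. On the product side, C1 keeps N2 and its oxygen, while N7 sits on C9. So N7-C9 forms, N2-C9 breaks and C1-N7 breaks, and N2-C1 rises to a double bond. The atoms C1, N2, C9 and N7 make up the ring of four atoms at the transition state.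

From that drawing the forecaster reasoned that the step would be costly. It thought the bond count would be unfavourable, with two bonds lost and one made. It thought the new double bond would be only partly developed at the saddle point. The forecaster assumed that the vinyl group could make poor use of its pi system in so tight a ring. On the lengths, the forecaster expected C1-N7 to be clearly stretched at the saddle point, and it expected N2-C9 to be stretched further still. The forecaster reasoned that bond breaking and bond making would both be under way at that point, with none of them complete. The forecaster concluded that the transition state would stand in the central region of the path.

You asked about the height, and that comes next. What follows is electronic energy at M06-2X/def2-TZVP on geometries from B3LYP-D3(BJ)/def2-SVP in the gas phase wherever nothing else is named, with each barrier counted from the minimum at the reactant end of the path. The step as a whole carries a reaction energy in electronic energy between the minima at the two ends of the path at M06-2X/def2-TZVP//B3LYP-D3(BJ)/def2-SVP in the gas phase that comes to 15.8 kcal/mol. The climb itself is a barrier in electronic energy above the minimum at the reactant end of the path at M06-2X/def2-TZVP//B3LYP-D3(BJ)/def2-SVP in the gas phase that comes to 74.9 kcal/mol. The blind forecast of 62.0 kcal/mol for the barrier in electronic energy above the minimum at the reactant end of the path at M06-2X/def2-TZVP//B3LYP-D3(BJ)/def2-SVP in the gas phase came out 12.9 kcal/mol too low.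

Now to the lengths, one bond at a time. On the link between N2 and the vinyl group, the path goes from N2-C9 at 1.39 Å at the reactant end of the path to N2-C9 at 1.75 Å at the transition state. The forecast of 2.05 Å for N2-C9 came out 0.30 Å too long. The other breaking bond starts from C1-N7 at 1.37 Å at the reactant end of the path and stands at C1-N7 at 1.55 Å at the transition state. The forecast of 1.90 Å for C1-N7 came out 0.35 Å too long. The forming bond runs from N7-C9 at 1.66 Å on to N7-C9 at 1.37 Å at the product end of the path.

Next, look at the motion across the saddle point, which carries a single imaginary frequency of 668i cm-1. N2-C9 makes up 50% of the stretching of the three forming and breaking bonds in the imaginary mode, and N7-C9 makes up 43% of the stretching of the three forming and breaking bonds in the imaginary mode. C1-N7 makes up 7% of the stretching of the three forming and breaking bonds in the imaginary mode.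

How far has each bond come by then? Charges are IAO charges and bond orders are Wiberg bond orders in the IAO basis, at B3LYP-D3(BJ)/def2-SVP. The saddle point has a bond order of 0.69 for N7-C9 at the transition state, a bond order of 0.58 for N2-C9 and a bond order of 0.77 for C1-N7. The fourth side of the ring has a bond order of 1.40 for N2-C1. On the two nitrogens, the charges start with N7 with a charge of -0.51 e at the reactant end of the path and go on to N7 with a charge of -0.33 e at the transition state. Its neighbour across the ring starts as N2 with a charge of -0.32 e at the reactant end of the path and appears as N2 with a charge of -0.43 e at the transition state. Put on a common scale, N7-C9 has covered 58% of the way to its product bond order, and N2-C9 has covered 49% of the way to its product bond order. C1-N7 has covered 34% of the way to its product bond order. On average the three forming and breaking bonds stand at 47% of their change in bond order. As to the look of the saddle point, the blind forecast that the transition state would be central holds: this is a central transition state.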